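`C=[C:9]([C:8](C)=O)/[C:7](C)=[C:6](\C)O`

C9 carries a methylene end and an acetyl group, whose carbonyl carbon is C8. C7, next to C9, carries a methyl group and stands double-bonded to C6. C6 bears a methyl group and a hydroxyl group. The reaction as drawn is `C=[C:9]([C:8](C)=O)/[C:7](C)=[C:6](\C)O>>C=[C:9]=[C:7](C)[C@@:6](C)(O)[C:8](C)=O`. C6-C8 forms and C8-C9 breaks, so the acetyl group leaves C9 for C6. C7-C9 rises to a double bond and C6-C7 drops to a single bond. At the transition state the reacting atoms form a ring of four atoms.

The forecaster reasoned that the enol carbon C6 would attack the carbonyl carbon C8 while C8 was still attached to C9. It reasoned that the hydroxyl group would donate electron density into C6 and that the carbonyl oxygen would accept it at C8, but it mistook C6 for the nucleophilic carbon, which in this enol is C7. The forecaster concluded that C6-C8 should run ahead of C8-C9. The forecaster expected the path to run in two stages, with bond formation first and cleavage second. The forecaster judged the four-membered arrangement costly because a conjugated enone would be sacrificed and the new allene would be high in energy. It expected a transition state midway between reactant and product.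

Before a single number is trusted, barriers are counted from the minimum at the reactant end of the path; unless something else is named they are given in electronic energy, in the gas phase, at B3LYP-D3(BJ)/def2-SVP; by bond order is meant the Wiberg bond order in the IAO basis.

How far apart do C6 and C8 stand at the first point worth testing, and what holds C8 to C9 there? At 1% of the stretch of the path in which the bonds change the electronic energy at B3LYP-D3(BJ)/def2-SVP in the gas phase is 28.4 kcal/mol above the minimum at the reactant end of the path, with C6-C8 at 2.41 Å (bond order 0.06), C8-C9 at 1.52 Å (0.94).

And what of C6-C8 and C8-C9 further along? At 48% of that stretch the energy is 70.3 kcal/mol, with C6-C8 at 1.87 Å (bond order 0.45), C8-C9 at 1.72 Å (0.74). The point at 48% of that stretch is not the path's end: its energy stands 53.1 kcal/mol above the minimum at the product end of the path. The calculation gives a reaction energy of 17.2 kcal/mol in electronic energy between the minima at the two ends of the path at B3LYP-D3(BJ)/def2-SVP in the gas phase.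

How high is the top of the path? The calculation puts there a barrier in electronic energy above the minimum at the reactant end of the path at B3LYP-D3(BJ)/def2-SVP in the gas phase that comes to 73.9 kcal/mol. Beside it stands a barrier in electronic energy above the minimum at the reactant end of the path at ωB97M-V/def2-TZVP//B3LYP-D3(BJ)/def2-SVP in the gas phase that comes to 77.5 kcal/mol. On the height, the blind forecast of 35.0 kcal/mol for the barrier in electronic energy above the minimum at the reactant end of the path at B3LYP-D3(BJ)/def2-SVP in the gas phase lies 38.9 kcal/mol under the calculated value.

Where exactly does the saddle point lie? The transition state comes at 56% of the stretch of the path in which the bonds change. The blind forecast that the transition state would be central holds: judged by how far the bond changes have come, the transition state is central.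

Do C6-C8 and C8-C9 move together or one after the other? C6-C8 is half changed at 49% of the stretch of the path in which the bonds change, and C8-C9 is half changed at 60% of that stretch. The blind forecast that C6-C8 would change before C8-C9 along the path has the numbers leaning its way: they put C6-C8 ahead, though not by enough on every measure for a firm call. Regarding the shape of the path, the forecast that the path would run in two stages does not hold: along the path the bonds change in one stage.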